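How high is the barrier of this step, and which of its numbers should I quote?

Let us take it slowly, and read the drawing before any number. Here is the step: `CC[N:5]=[N+:3]=[N-:7].c1cc(C[C:9]#[CH:1])co1>>CC[n:5]1[n:3][n:7][cH:1][c:9]1Cc1ccoc1`. N5 carries the ethyl group, N3 stands in the middle of the azide, and N7 is its open end. C1 is the end of the alkyne and bears its hydrogen. C9 carries the methylene group that leads to the furan ring. Two bonds form, N5-C9 and N7-C1, and they close a ring of five atoms. In that ring the ethyl group and the furylmethyl group stand on neighbouring atoms.

The step drawn here, read from left to right, is a 1,3-dipolar cycloaddition of an azide to an alkyne.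

What would one expect from these structures alone? The forecaster reasoned that the ethyl azide was unactivated and that the triple bond was not conjugated with the furan ring. It expected no polar activation in either direction. It expected a barrier in the usual range for thermal azide-alkyne additions. It reasoned that the neighbouring groups in the product would push that barrier toward the top of the range. For the reaction energy, the forecaster reasoned that two pi bonds would be traded for two new sigma bonds and a triazole ring. It expected the neighbouring groups to take back a part of that gain.

Now remember that one saddle point can carry several correct numbers, so we need a convention. Here the level is ωB97M-V/def2-TZVP//B3LYP-D3(BJ)/def2-SVP in the gas phase, energies are told in electronic energy and a barrier is measured from the separated molecules, save where something else is named.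

On that footing the calculation finds a barrier that comes to 18.1 kcal/mol above the separated molecules, in electronic energy at ωB97M-V/def2-TZVP//B3LYP-D3(BJ)/def2-SVP in the gas phase. The blind forecast of 27.0 kcal/mol for the barrier in electronic energy above the separated molecules at ωB97M-V/def2-TZVP//B3LYP-D3(BJ)/def2-SVP in the gas phase turned out 8.9 kcal/mol too high.

Let us walk through the kinds of energy. Zero-point energy comes first, with a barrier that comes to 18.9 kcal/mol above the separated molecules, in electronic energy with zero-point energy at ωB97M-V/def2-TZVP//B3LYP-D3(BJ)/def2-SVP in the gas phase. Enthalpy brings a barrier that comes to 18.5 kcal/mol above the separated molecules, in enthalpy at ωB97M-V/def2-TZVP//B3LYP-D3(BJ)/def2-SVP in the gas phase. The step to free energy yields a barrier that comes to 31.5 kcal/mol above the separated molecules, in free energy (harmonic, 1 atm) at ωB97M-V/def2-TZVP//B3LYP-D3(BJ)/def2-SVP in the gas phase. Treating the low modes after Grimme gives a barrier that comes to 32.3 kcal/mol above the separated molecules, in free energy (low modes after Grimme, 1 atm) at ωB97M-V/def2-TZVP//B3LYP-D3(BJ)/def2-SVP in the gas phase.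

One more choice remains. The standard state of a free energy for dissolved molecules is the reference concentration at which each species is counted. Passing to that reference, the harmonic treatment gives a barrier that comes to 29.6 kcal/mol above the separated molecules, in free energy (harmonic, 1 M) at ωB97M-V/def2-TZVP//B3LYP-D3(BJ)/def2-SVP in the gas phase. The low modes after Grimme give a barrier that comes to 30.5 kcal/mol above the separated molecules, in free energy (low modes after Grimme, 1 M) at ωB97M-V/def2-TZVP//B3LYP-D3(BJ)/def2-SVP in the gas phase.

Finally, where does the step lead? The path ends with a reaction energy that comes to -70.9 kcal/mol between the minima at the two ends of the path, in electronic energy at ωB97M-V/def2-TZVP//B3LYP-D3(BJ)/def2-SVP in the gas phase. The geometry method reports a reaction energy that comes to -69.5 kcal/mol between the minima at the two ends of the path, in electronic energy at B3LYP-D3(BJ)/def2-SVP in the gas phase. The two sides show a reaction energy that comes to -77.0 kcal/mol between the separate, relaxed molecules of the two sides, in electronic energy at ωB97M-V/def2-TZVP//B3LYP-D3(BJ)/def2-SVP in the gas phase. The blind forecast of -55.0 kcal/mol for the reaction energy in electronic energy between the separate, relaxed molecules of the two sides at ωB97M-V/def2-TZVP//B3LYP-D3(BJ)/def2-SVP in the gas phase turned out 22.0 kcal/mol too high.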